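I start with what is drawn. The reactant is `CO[C@H:9]1[CH2:8][N:2](C)[C:3]1=O`. It holds a ring of four atoms. C9 carries a methoxy group. C8 is a methylene. N2 carries a methyl group. C3 carries the carbonyl oxygen. C9 is joined to C3 and to C8, and N2 is joined to C8 and to C3.

The products are `CO[CH:9]=[CH2:8]` and `C[N:2]=[C:3]=O`. I read off what has to happen. C9-C3 breaks. C8-N2 breaks. C9-C8 rises to a double bond. N2-C3 rises to a double bond. The ring comes apart into two pieces, each keeping one of the old ring bonds.

What would one expect from the structures alone? The forecaster reasoned that a synchronous opening would be costly, so the two breaking bonds should change unevenly. The forecaster argued that the methoxy oxygen could support positive charge on C9. It reasoned that N2 and the carbonyl oxygen could carry negative charge on the side of C3. C9-C3 was therefore expected to stretch first, and C8-N2 was expected to give way only afterwards. The forecaster pictured a path in two stages over one saddle point, with the second cleavage expected to cost little extra energy. The transition state should then sit about midway. For the barrier, the forecaster thought that cleaving a carbon-carbon bond would keep it high, and it reasoned that the methoxy group should bring it down somewhat.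

Now I walk the path. I need conventions before any number. On the energies: energies are given in electronic energy at B3LYP-D3(BJ)/def2-SVP in the gas phase, unless something else is named, and a barrier is counted from the minimum at the reactant end of the path. On the bonds: bond orders are Wiberg bond orders in the IAO basis.

I look at the two ring bonds that are to break, near the start of the stretch. There, at 2% of the stretch of the path in which the bonds change the electronic energy at B3LYP-D3(BJ)/def2-SVP in the gas phase is 30.9 kcal/mol above the minimum at the reactant end of the path, with C9-C3 at 1.52 Å (bond order 0.90), C8-N2 at 1.72 Å (0.86).

Next I want the top of the path and the same two bonds there. In the calculation, at 53% of that stretch the energy is 57.8 kcal/mol, with C9-C3 at 1.75 Å (bond order 0.58), C8-N2 at 2.27 Å (0.29).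

That point is the saddle. The blind forecast that the transition state would be central holds: judged by how far the bond changes have come, the transition state is central.

Which of the two bonds goes first? On the sequence, the forecast that C9-C3 would change before C8-N2 along the path does not hold: along the path C8-N2 changes before C9-C3.

And how many phases does the path have? The forecast that the path would run in two stages does not hold: the path runs in one stage.

What remains is the height. The path's own top corresponds to a barrier of 57.8 kcal/mol in electronic energy above the minimum at the reactant end of the path at B3LYP-D3(BJ)/def2-SVP in the gas phase. A single-point energy on the same geometries yields a barrier of 59.6 kcal/mol in electronic energy above the minimum at the reactant end of the path at ωB97M-V/def2-TZVP//B3LYP-D3(BJ)/def2-SVP in the gas phase. As for the height, the blind forecast of 46.0 kcal/mol for the barrier in electronic energy above the minimum at the reactant end of the path at B3LYP-D3(BJ)/def2-SVP in the gas phase was 11.8 kcal/mol too low.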